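Trust the drawing and nothing else to begin with: `CCC[CH2:4][S:8][S@:2](C(C)C)=[O:9]>>CCC[CH:4]=[S:8].CC(C)[S:2][OH:9]`. The carbon C4 bears a propyl chain, the hydrogen H4 and the sulfur S8. S8 is bonded to S2, and S2 bears an isopropyl group and the oxygen O9. So H4 stands at one end of a chain of atoms, C4, S8, S2, O9, and O9 is the atom at the other end. As drawn, from left to right, this step is a syn elimination of a thiosulfinate over five centres, giving a thiocarbonyl compound and a sulfenic acid. The drawing demands three things of the atoms: H4-O9 forms, H4-C4 breaks and S8-S2 breaks. C4-S8 rises to a double bond and S2-O9 drops to a single bond. At the transition state the atoms H4, C4, S8, S2 and O9 form a ring of five atoms. What the drawing leaves open is the timing and the cost.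

Terms come before numbers. Unless the sentence names something else, read every energy as electronic energy at B3LYP-D3(BJ)/def2-SVP in the gas phase and every barrier as measured from the minimum at the reactant end of the path. Likewise, the bond orders are of Wiberg's kind, in the IAO basis.

Take H4, bonded to C4 on the left of the arrow and to O9 on the right. How long are H4-O9, H4-C4 and S8-S2 at a point on the climb? 26% into the stretch of the path in which the bonds change, the electronic energy at B3LYP-D3(BJ)/def2-SVP in the gas phase stands at 7.8 kcal/mol above the minimum at the reactant end of the path; H4-O9 is 1.68 Å long (bond order 0.12), H4-C4 is 1.12 Å long (0.81), S8-S2 is 2.50 Å long (0.62). Where, in that stretch, does the transition state stand? The transition state is reached at 48% of the stretch of the path in which the bonds change. And by the bonds themselves, how far have they come there? Judged by how far the bond changes have come at the transition state, 55% on average (under 40% early, over 60% late), the transition state is central; the per cent of the stretch says where it lies on the way, which is another measure.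

How high is that saddle point? The calculation finds a barrier of 16.7 kcal/mol at B3LYP-D3(BJ)/def2-SVP in the gas phase, in electronic energy, above the minimum at the reactant end of the path. Its second opinion is a barrier of 27.5 kcal/mol at ωB97M-V/def2-TZVP//B3LYP-D3(BJ)/def2-SVP in the gas phase, in electronic energy, above the minimum at the reactant end of the path.

A sceptic still wants the timing of H4 settled. Do H4-C4 and H4-O9 change one after the other? Along the path H4-C4 and H4-O9 change together. At the transition state, is either of the two further along? At the transition state, H4-C4 and H4-O9 are about equally far along. And S8-S2, at what point of the stretch is it halfway? S8-S2 is half changed at 48% of the stretch of the path in which the bonds change. The path runs in one stage.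

Now to the far side of the barrier, and to H4 once more. How long is H4-C4 there, and what is left of S8-S2? 96% into the stretch of the path in which the bonds change, the electronic energy at B3LYP-D3(BJ)/def2-SVP in the gas phase stands at 9.5 kcal/mol above the minimum at the reactant end of the path; H4-O9 is 0.99 Å long (bond order 0.79), H4-C4 is 1.98 Å long (0.07), S8-S2 is 2.89 Å long (0.14). For the step as drawn, the calculation arrives at a 7.9 kcal/mol reaction energy at B3LYP-D3(BJ)/def2-SVP in the gas phase, in electronic energy, between the minima at the two ends of the path. A basis as small as def2-SVP describes oxidised sulfur poorly. B3LYP-D3(BJ)/def2-SVP puts this step's reaction energy too low: on the same geometries ωB97M-V/def2-TZVP gives +16.7 kcal/mol.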